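Which groups sit on the reacting atoms of the step drawn as `C[Si](C)(C)c1ccc(-[c:5]2[n:6][s:8][c:4](=O)[o:2]2)s1>>C[Si](C)(C)c1ccc([C:5]#[N+:6][S-:8])s1.O=[C:4]=[O:2]`? C5 carries a thiophene ring, joined through a ring carbon next to the thiophene sulfur. The second carbon next to that sulfur bears a trimethylsilyl group. C4 carries an exocyclic oxygen as a carbonyl group. N6, S8 and O2 carry no substituent: each is bonded only to its two ring neighbours.

As drawn, from left to right, this step is a loss of carbon dioxide from a 1,3,4-oxathiazol-2-one to a nitrile sulfide.

What is the molecule on the left? It is `C[Si](C)(C)c1ccc(-[c:5]2[n:6][s:8][c:4](=O)[o:2]2)s1`, a single neutral molecule with two rings. Its heterocycle is a five-membered ring of two carbons, one nitrogen, one sulfur and one oxygen. Within that ring, C5 is bonded to N6 and O2, and C4 is bonded to S8 and O2, while N6 and S8 are bonded to each other.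

What stands on the right? There are two separate molecules. One is the nitrile sulfide `C[Si](C)(C)c1ccc([C:5]#[N+:6][S-:8])s1`, an open chain of C5, N6 and S8 with a formal positive charge on N6 and a formal negative charge on S8. The other is carbon dioxide, `O=C=O`.

Which bonds are gone? Two bonds break, C5-O2 and S8-C4, and the ring opens into the two product molecules. No new bond joins atoms that were apart on the left.

Which bonds are drawn differently? C5-N6 is a ring bond on the left and a triple bond on the right. C4-O2 rises to a double bond, and C4 ends with two doubly bonded oxygens, O2 and the former carbonyl oxygen.

The geometries come from B3LYP-D3(BJ)/def2-SVP and stay the same at both levels; a reaction energy is the difference between the separate, relaxed molecules of the two sides; the comparison is of electronic energies in the gas phase. From B3LYP-D3(BJ)/def2-SVP to ωB97M-V/def2-TZVP this step's reaction energy goes from 13.0 kcal/mol to 21.7 kcal/mol, a shift of +8.7 kcal/mol. Among the 261 steps counted for this class, the median shift is +7.5 kcal/mol, with eight of ten between +6.1 kcal/mol and +9.0 kcal/mol; among those counted, this step lies inside that span. For a further step of this class, add 7.5 kcal/mol to its reaction energy at B3LYP-D3(BJ)/def2-SVP to estimate the one at ωB97M-V/def2-TZVP, allowing 1.5 kcal/mol, that span's farthest reach from its median; the margin is on the shift between the two levels alone, not on how accurate either level is. Applied to this step, the rule turns 13.0 kcal/mol into 20.5 kcal/mol (plus 7.5 kcal/mol); the calculation at ωB97M-V/def2-TZVP has 21.7 kcal/mol; the difference, 1.2 kcal/mol, is inside the margin.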